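The first reaction is `O=[C:11](O)[O:13][C:6](=O)[O:4]O>>O=[C:6]=[O:13].O=[C:11](O)[O:4]O`, and the second reaction is `C/[N:3]=[C:5](\C)[N:14](C)[NH:9][NH2:2]>>C[NH:3]/[C:5](C)=[N:14]\C.[H]/[N:2]=[N:9]/[H]`. Between the loss of carbon dioxide from the peroxide-bearing dicarbonyl molecule and the loss of diazene from the amidine with a nitrogen chain, which has the higher free-energy barrier, and how wide is the gap between the two?

The molecule on the left of the first reaction has eight heavy atoms, two carbons and six oxygens, and no ring. Both carbons are carbonyl carbons, and each of them carries two further oxygens by single bonds. Atom O13 bridges the pair: it is bonded to C11 on one side and to C6 on the other. C11 also bears a hydroxyl group. C6 also bears a hydroperoxy group, attached through O4, whose outer oxygen holds a hydrogen. The drawing thus holds two bonds to hydrogen, both from oxygen, one in the hydroxyl group and one at the tip of the hydroperoxy group. Four bonds change on the way to the products. C11-O4 forms. C11-O13 breaks, and C6-O4 breaks. C6-O13 rises to a double bond. The reacting atoms C11, O13, C6 and O4 form a ring of four atoms at the transition state. Read as a transfer, the hydroperoxy group passes from C6 to C11, and O13 goes off with C6. What leaves is carbon dioxide, in which C6 holds O13 and its old carbonyl oxygen by two double bonds. What remains is a molecule with a single carbon, C11, which keeps its carbonyl oxygen and its hydroxyl group and now carries the hydroperoxy group through O4. Of the six oxygens on the left, two reappear in carbon dioxide and four in the other product. The peroxide link between O4 and the outer oxygen is present on both sides of the arrow, and both bonds to hydrogen come through unchanged.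

The molecule on the left of the second reaction also has eight heavy atoms, here four carbons and four nitrogens, and again no ring. At its centre stands C5, which carries a methyl group, a double bond to N3 and a single bond to N14. N3 bears a methyl group. N14 bears a methyl group too and opens a chain of three nitrogens, running from N14 through N9 to N2. N9 holds one hydrogen and N2 holds two, one of them H2. That makes twelve bonds to hydrogen in the drawing: nine in the three methyl groups and three on the chain. Six bonds change here. N3-H2 forms. N2-H2 breaks, and N14-N9 breaks. N9-N2 rises to a double bond, N14-C5 rises to a double bond, and C5-N3 drops to a single bond. The reacting atoms N3, C5, N14, N9, N2 and H2 form a ring of six atoms at the transition state. Read round that ring, H2 passes from the end of the chain to N3, the chain is cut at N14, and the double bond of the amidine unit shifts from one side of C5 to the other. What leaves is diazene, in which N9 and N2 are doubly bonded and each keeps one hydrogen, the two drawn trans to each other. What remains is an amidine in which N3 now holds the former H2 and its methyl group, and N14 holds its methyl group and the double bond to C5. All four carbons and two of the four nitrogens stay in the amidine.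

Laid side by side, the two drawings share a plan. Each starts from a single neutral molecule and ends as two neutral molecules, one of them a small species with a new double bond between its heavy atoms. In both reactions exactly one bond forms and two break. The bonds that change in order alone number one in the first reaction and three in the second. The heavy atoms of the first reaction are carbon and oxygen, those of the second carbon and nitrogen. The first reaction carries its peroxide link through to a product, whereas the second cuts a nitrogen-nitrogen bond. The ring of the first reaction consists of heavy atoms alone, and the ring of the second includes a hydrogen. The first reaction moves a group of heavy atoms between two carbons, the second a hydrogen between two nitrogens. Carbon dioxide leaves with no hydrogen at all, diazene leaves with two. Three methyl groups stand on the second molecule and none on the first, and they come through to the amidine untouched.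

Compared at their changing bonds, in the second reaction a hydrogen is among the atoms whose bonds form or break, in the first reaction none is; both start from one molecule and end as more than one; the two are paired because their electronic barriers lie within 5.0 kcal/mol, their heavy atoms within three, they share no molecule and are not of one class.

All barriers here stand at ωB97M-V/def2-TZVP on geometries from B3LYP-D3(BJ)/def2-SVP in the gas phase; each barrier is counted from the minimum at the reactant end of the path. Zero-point and thermal terms come from a frequency calculation at B3LYP-D3(BJ)/def2-SVP, at 298.15 K.

The first reaction's barrier in kcal/mol: electronic energy 41.2; with zero-point energy 39.3; enthalpy 39.1; free energy (harmonic, 1 atm) 40.3; free energy (low modes after Grimme, 1 M) 39.8.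

The second reaction's barrier in kcal/mol: electronic energy 40.4; with zero-point energy 37.5; enthalpy 37.3; free energy (harmonic, 1 atm) 38.1; free energy (low modes after Grimme, 1 M) 37.8.

Moving the standard state from 1 atm to 1 M leaves both free-energy barriers as they are: in each reaction one species goes in and one saddle point comes out. Apart from the standard state, the last step moves the first reaction's barrier by about -0.4 and the second's by about -0.3 kcal/mol: the low modes' treatment after Grimme.

The two barriers, within 1.0 kcal/mol of each other in electronic energy, lie 2.0 kcal/mol apart in free energy (low modes after Grimme, 1 M), the first reaction's the higher. Step by step, the first reaction's barrier less the second's changes by +1.0 with zero-point energy, by 0.0 on the way to enthalpy, by +0.4 on the way to free energy and by -0.2 kcal/mol in the last step: together +1.2 kcal/mol, from +0.8 kcal/mol in electronic energy to +2.0 kcal/mol in free energy (low modes after Grimme, 1 M); a plus raises the first reaction's barrier against the second's. Of the four steps zero-point energy moves the gap most; among pairs of this kind (a hydrogen at the changing bonds in one reaction alone; both from one molecule to more than one) drawn as this one is, computed alike, in which one step leads at all, it is that step in 81 of every 100. Zero-point energy shifts the second reaction's barrier by -2.9 and the first reaction's by -1.9 kcal/mol; 1.0 kcal/mol lies between the two steps, and the lower one is the second reaction's.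

N2-H2 breaks at the open end of the nitrogen chain, on the terminal nitrogen that bears two hydrogens as drawn. The first reaction has two modes above 2,500 cm-1 in the reactant and two at the saddle point; the second has twelve and eleven; in both the first count equals the number of bonds to hydrogen atoms; in the second reaction one bond to hydrogen breaks, N2-H2, and one such mode is missing at the saddle point; in the first reaction none breaks and none is missing. Split between the stretches of bonds to hydrogen and everything else in the two molecules, the modes above 2,500 cm-1 move the first reaction's barrier by -0.1 and the second's by -5.4 kcal/mol: the second reaction's part is the lower by 5.3 kcal/mol; all other modes together move the first's by -1.8 and the second's by +2.5 kcal/mol. For the pair drawn at the start, as in 82 of 100 pairs of this kind, the reaction with a hydrogen among the atoms whose bonds form or break has the lower zero-point step; this share is counted over all pairs of the kind, and asks only which zero-point step is the lower. The modes above 2,500 cm-1 are the stretches of the bonds to hydrogen; in the second reaction the hydrogen whose bond breaks has no such stretch at the saddle point, and that stretch's zero-point energy comes off the barrier; all other modes together take back 4.3 kcal/mol of the 5.3 kcal/mol that the modes above 2,500 cm-1 put between the two zero-point steps.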